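`CCO[C:9](C)=[O:8].[H][H]`

Bonds at stake, by label: C9-Ha, O8-Hb, Hb-Ha and C9-O8, in the reaction `CCO[C:9](C)=[O:8].[H][H]>>CCO[CH:9](C)[OH:8]`. A class here gathers steps in which the same bonds change; in this step a carbon-hydrogen bond forms, a hydrogen-oxygen bond forms, a hydrogen-hydrogen bond breaks and a carbon-oxygen double bond becomes a single bond; its fellow members are steps that start from two molecules, from a public data set, recomputed here. The sorting looks at the changing bonds and at which of them share an atom, at nothing beyond in the molecules; the members hold up to 9 non-hydrogen atoms.

One partner, `CCO[C:9](C)=[O:8]`, is ethyl acetate, an ester in which a carbonyl carbon joins a methyl group to an ethoxy group. The other, `[H][H]`, is dihydrogen, made up of Hb and Ha and nothing besides. In the ester, C9 is the carbonyl carbon. It bears O8 through a double bond, and the methyl carbon and the ethoxy oxygen through single bonds. O8 is bonded to C9 alone, and the ethoxy oxygen carries no label. Neither reactant carries a formal charge.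

Hb-Ha breaks, and its two hydrogens end up on neighbouring atoms: Ha on C9, Hb on O8. C9-Ha forms, O8-Hb forms and C9-O8 drops to a single bond, all in the same step. At the saddle point, C9, O8, Hb and Ha form a ring of four atoms. The product, `CCO[CH:9](C)[OH:8]`, is a hemiacetal: O8 is now a hydroxyl oxygen, and C9 bears four single bonds, two of them to oxygen. C9 has four different substituents, and the drawing gives it no configuration.

B3LYP-D3(BJ)/def2-SVP for energies, geometries and harmonic frequencies alike, ideal gases at 298.15 K and 1 atm each; in this class two molecules meet at the saddle point, and barriers count from the separated molecules. From electronic to Gibbs free energy a barrier adds three changes: zero-point energy, thermal enthalpy, and entropy times minus the temperature. A correction of +9.6 kcal/mol leads from this step's barrier of 67.6 kcal/mol in electronic energy to 77.2 kcal/mol in free energy. +9.8 kcal/mol is the entropy term by itself: where two molecules moved and turned freely, one unit does so at the saddle point, and the rest has become vibration. +8.9 kcal/mol is the median correction over 44 of the class's steps, and +8.0 kcal/mol to +10.2 kcal/mol holds four in five of them; the step told here lies inside that range. With only the electronic barrier of a further step in hand: add 8.9 kcal/mol, keep 1.3 kcal/mol as margin; at least four of five counted steps lay inside. Checked on this step itself: 76.5 kcal/mol from the rule, 77.2 kcal/mol from the calculation, a distance of 0.7 kcal/mol, inside the margin.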